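The bonds to be made in `C/[N:4]=[N+:1](\C)[N-:2]c1c(F)c(F)c(F)c(F)c1F.[CH:5]#[CH:9]>>C[N:4]1[N:1](C)[N:2](c2c(F)c(F)c(F)c(F)c2F)[CH:9]=[CH:5]1` are N4-C5 and N2-C9, and the bonds to be reduced in order are N4-N1 and C5-C9. As drawn, from left to right, this step is a 1,3-dipolar cycloaddition of an azimine to an alkyne.

The azimine `C/[N:4]=[N+:1](\C)[N-:2]c1c(F)c(F)c(F)c(F)c1F` is an open chain of three nitrogen atoms, N4, N1 and N2. N4 stands at one end of the chain: it carries a methyl group and is joined to N1 by a double bond. N1 is the central nitrogen, and it carries a second methyl group and the formal positive charge. N2 stands at the other end: it is joined to N1 by a single bond, carries the formal negative charge and bears a pentafluorophenyl ring. The alkyne `[CH:5]#[CH:9]` is the parent of its kind: C5 and C9 are joined by a triple bond, and each carries one hydrogen. The two carbons are alike as drawn, and the labels record which carbon meets which end of the nitrogen chain: C5 meets N4, and C9 meets N2.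

N4-N1 drops to a single bond, and C5-C9 drops to a double bond. N1-N2 is drawn as a single bond on both sides of the arrow. The product `C[N:4]1[N:1](C)[N:2](c2c(F)c(F)c(F)c(F)c2F)[CH:9]=[CH:5]1` holds a new five-membered ring of three nitrogen atoms and two carbon atoms. In it, N4 now bears C5 and its methyl group, N2 bears C9 and the pentafluorophenyl ring, C5 and C9 each bear one hydrogen, and all three nitrogen atoms are neutral as drawn.

Geometries from B3LYP-D3(BJ)/def2-SVP; on them electronic energies in the gas phase, barriers from the separated molecules. 22.9 kcal/mol at B3LYP/def2-SVP, 16.1 kcal/mol at B3LYP-D3(BJ)/def2-SVP: this step's barrier moves by -6.8 kcal/mol between the two. Of its class 255 steps are computed alike: for them that move has a median of -8.8 kcal/mol, and eight of ten lie between -10.2 kcal/mol and -7.4 kcal/mol: this step lies over the upper end of that span. What to allow for on a next step of this class computed alike: 1.4 kcal/mol around the barrier at B3LYP/def2-SVP with the class's median added, as in eight of ten or more of these steps. Tried on this step: 14.1 kcal/mol expected, 16.1 kcal/mol found at B3LYP-D3(BJ)/def2-SVP: off by 2.0 kcal/mol, outside the allowance. On the same geometries the more reliable ωB97M-V/def2-TZVP gives this step a barrier of 23.1 kcal/mol.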